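`C=C/[CH:1]=[N+:2](/C)[O-:8].O=[N+]([O-])[C:4]1=[CH:9]CCC1`

Let us start with what the board shows. C1 bears a vinyl group and one hydrogen, and it is double-bonded to N2. N2 bears a methyl group and O8, which carries the formal negative charge. In the other partner, C4 bears the nitro group and C9 bears one hydrogen, and the two are neighbours in a five-membered ring. We write the step out: `C=C/[CH:1]=[N+:2](/C)[O-:8].O=[N+]([O-])[C:4]1=[CH:9]CCC1>>C=C[C@@H:1]1[N:2](C)[O:8][C@:4]2([N+](=O)[O-])CCC[C@H:9]12`.

The step drawn here, read from left to right, is a 1,3-dipolar cycloaddition of a nitrone to an alkene.

The group on the reacting carbon of the ring sits under the dipole's middle atom, and the ring that holds the reacting double bond points away from that atom.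

Two bonds form, C1-C9 and O8-C4, and the reacting atoms make a ring of five atoms at the transition state. C1-N2 and C9-C4 each drop to a single bond.

How high should the climb be? The forecaster reasoned that the nitro group should bring the barrier below that of an alkene without it. The vinyl group on C1 was thought to lower it somewhat as well. The forecaster argued that the trisubstituted alkene and the new quaternary centre at C4 should push the barrier back up. For the overall energy, the forecaster expected a clearly exothermic reaction, since two pi bonds would be traded for two sigma bonds. It reasoned that the release should be smaller than for simple alkenes, since the nitrone would lose its conjugation with the vinyl group and the nitro group its conjugation with the alkene. The fused ring junction was thought to cost a little more.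

We need a convention before any energy: the level is ωB97M-V/def2-TZVP//B3LYP-D3(BJ)/def2-SVP in the gas phase, the energies are given in electronic energy and a barrier is counted from the separated molecules, unless something else is named. The calculation finds a barrier of 11.1 kcal/mol in electronic energy above the separated molecules at ωB97M-V/def2-TZVP//B3LYP-D3(BJ)/def2-SVP in the gas phase. The blind forecast of 13.0 kcal/mol for the barrier in electronic energy above the separated molecules at ωB97M-V/def2-TZVP//B3LYP-D3(BJ)/def2-SVP in the gas phase was 1.9 kcal/mol too high, which counts as a hit.

Now we walk through the kinds of energy. Zero-point energy is the vibrational energy that a molecule keeps even in its lowest state. With zero-point energy included we arrive at a barrier of 12.6 kcal/mol in electronic energy with zero-point energy above the separated molecules at ωB97M-V/def2-TZVP//B3LYP-D3(BJ)/def2-SVP in the gas phase. Enthalpy gives a barrier of 11.8 kcal/mol in enthalpy above the separated molecules at ωB97M-V/def2-TZVP//B3LYP-D3(BJ)/def2-SVP in the gas phase. Free energy is the next kind, with a barrier of 26.8 kcal/mol in free energy (harmonic, 1 atm) above the separated molecules at ωB97M-V/def2-TZVP//B3LYP-D3(BJ)/def2-SVP in the gas phase. Treating the low modes after Grimme leaves us with a barrier of 27.0 kcal/mol in free energy (low modes after Grimme, 1 atm) above the separated molecules at ωB97M-V/def2-TZVP//B3LYP-D3(BJ)/def2-SVP in the gas phase. Changing the standard state gives a barrier of 24.9 kcal/mol in free energy (harmonic, 1 M) above the separated molecules at ωB97M-V/def2-TZVP//B3LYP-D3(BJ)/def2-SVP in the gas phase, and with the Grimme treatment a barrier of 25.1 kcal/mol in free energy (low modes after Grimme, 1 M) above the separated molecules at ωB97M-V/def2-TZVP//B3LYP-D3(BJ)/def2-SVP in the gas phase.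

Up to here we have counted from the separated molecules. The two partners also form a complex, and the count can start there. From that complex we have a barrier of 20.5 kcal/mol in electronic energy above the complex of the two partners at ωB97M-V/def2-TZVP//B3LYP-D3(BJ)/def2-SVP in the gas phase. The same complex carries a barrier of 24.6 kcal/mol in free energy (harmonic, 1 atm) above the complex of the two partners at ωB97M-V/def2-TZVP//B3LYP-D3(BJ)/def2-SVP in the gas phase. Counted from the complex of the two partners the barrier in electronic energy at B3LYP-D3(BJ)/def2-SVP in the gas phase is 12.8 kcal/mol higher than counted from the separated molecules. One caution: in a basis of this size each partner borrows the other's basis functions once the two are close, which lowers the complex and the transition state by a few kcal/mol against the separated molecules (basis-set superposition).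

Now we turn to where the step leads. The step has a -34.7 kcal/mol reaction energy in electronic energy between the separate, relaxed molecules of the two sides at ωB97M-V/def2-TZVP//B3LYP-D3(BJ)/def2-SVP in the gas phase. The blind forecast of -28.0 kcal/mol for the reaction energy in electronic energy between the separate, relaxed molecules of the two sides at ωB97M-V/def2-TZVP//B3LYP-D3(BJ)/def2-SVP in the gas phase was 6.7 kcal/mol too high. The path has a -23.6 kcal/mol reaction energy in electronic energy between the minima at the two ends of the path at ωB97M-V/def2-TZVP//B3LYP-D3(BJ)/def2-SVP in the gas phase. The path also has a -13.9 kcal/mol reaction energy in electronic energy between the minima at the two ends of the path at B3LYP-D3(BJ)/def2-SVP in the gas phase.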